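Notes to self on `O=CNC=O`, with labels `[CH:1](=[O:4])[NH:3][CH:5]=[O:8]`. Reading the drawing: N3 sits in the middle and carries one hydrogen and two formyl groups. One formyl carbon is C1, which holds H1 and is doubly bonded to O4. The other is C5, which holds its own hydrogen and is doubly bonded to O8. The products are `[H]/N=C/O` and `[C-]#[O+]`.

What has to happen, bond by bond. C1-H1 breaks and C1-N3 breaks, so C1 and O4 leave as a fragment of two atoms. O8-H1 forms, which puts the hydrogen on the oxygen of the other formyl group. In the drawings C5-O8 drops to a single bond, N3-C5 rises to a double bond and C1-O4 rises to a triple bond. At the saddle point the reacting atoms form a ring of five atoms: H1, C1, N3, C5, O8.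

The saddle point and the minima on both sides were optimised at B3LYP-D3(BJ)/def2-SVP in the gas phase; the other levels are single points on those geometries. Open questions: how high is the barrier, and by how much does the number move when the level changes?

Convention for these notes: unless something else is named, an energy here is an electronic energy at B3LYP-D3(BJ)/def2-SVP in the gas phase, and a barrier is counted from the minimum at the reactant end of the path.

Shifts come ahead of the absolute values. Leaving out the dispersion term and keeping the basis set: going from B3LYP-D3(BJ)/def2-SVP to B3LYP/def2-SVP//B3LYP-D3(BJ)/def2-SVP, in electronic energy in the gas phase, moves the barrier, counted from the minimum at the reactant end of the path, by 0.0 kcal/mol, which counts as about the same. Then the other level: going from B3LYP-D3(BJ)/def2-SVP to ωB97M-V/def2-TZVP//B3LYP-D3(BJ)/def2-SVP, in electronic energy in the gas phase, lowers the barrier, counted from the minimum at the reactant end of the path, by 1.1 kcal/mol.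

Now the barriers themselves, in that order of levels. At the geometry's own level the calculation gives a barrier of 47.7 kcal/mol in electronic energy above the minimum at the reactant end of the path at B3LYP-D3(BJ)/def2-SVP in the gas phase. The next single point gives a barrier of 47.7 kcal/mol in electronic energy above the minimum at the reactant end of the path at B3LYP/def2-SVP//B3LYP-D3(BJ)/def2-SVP in the gas phase. The remaining single point gives a barrier of 46.5 kcal/mol in electronic energy above the minimum at the reactant end of the path at ωB97M-V/def2-TZVP//B3LYP-D3(BJ)/def2-SVP in the gas phase.

Reaction energies, kept apart from the barriers. For the geometry's own level the calculation gives a 24.8 kcal/mol reaction energy in electronic energy between the minima at the two ends of the path at B3LYP-D3(BJ)/def2-SVP in the gas phase. Next comes a 24.4 kcal/mol reaction energy in electronic energy between the minima at the two ends of the path at B3LYP/def2-SVP//B3LYP-D3(BJ)/def2-SVP in the gas phase. The remaining single point gives a 15.9 kcal/mol reaction energy in electronic energy between the minima at the two ends of the path at ωB97M-V/def2-TZVP//B3LYP-D3(BJ)/def2-SVP in the gas phase.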